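Two carbonyl groups and two methyl groups sit on one carbon in the step `C[C:9](=[O:7])[C:1](C)(C)[CH:6]=O>>C[C:9]([O:7][CH:6]=O)=[C:1](C)C`. Steps of two public data sets, computed anew, with the same pattern of forming, breaking and order-changing bonds between the same elements make up its class.

What is the reactant? It is a keto aldehyde. C1 is a quaternary carbon: it bears two methyl groups, the acetyl carbon C9 and the formyl carbon C6. C9 carries a methyl group and its carbonyl oxygen O7. C6 carries one hydrogen and the aldehyde oxygen.

Which atoms take part? Four do: C1, C6, C9 and O7. The three methyl groups, the hydrogen on C6 and the aldehyde oxygen are attached to these atoms, but as drawn their bonds to them stay as they are. Reactant and product are isomers, and neither drawn molecule contains a ring.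

Which bonds change? The formyl group is carried from carbon to oxygen. C1-C6 breaks and C6-O7 forms in the same step. Within the old ketone unit, C1-C9 rises to a double bond and C9-O7 drops to a single bond. One bond thus forms, one breaks, and two change their order.

What shape do the reacting atoms take on the way? At the saddle point, C1, C9, O7 and C6 form a ring of four atoms.

What is new in the product? It is the formate ester of an enol. O7 now bridges C9 and the formyl carbon C6, and a tetrasubstituted carbon-carbon double bond joins C9 to C1, which now bears its two methyl groups and that double bond.

Counted from the minimum at the reactant end of the path: electronic energies, gas phase, geometries from B3LYP-D3(BJ)/def2-SVP throughout.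

The barrier of this step: 52.0 kcal/mol at M06-2X/def2-TZVP; 53.1 kcal/mol at ωB97M-V/def2-TZVP; the move, +1.1 kcal/mol. Eight of ten of the 241 steps of its class computed alike show a move between -1.3 kcal/mol and +0.7 kcal/mol, with a median of -0.4 kcal/mol: this step lies over the upper end of that span. Between M06-2X/def2-TZVP and ωB97M-V/def2-TZVP the class's median move is small, -0.4 kcal/mol: on a next step of this class computed alike it is the allowance that counts: 1.1 kcal/mol around the barrier at M06-2X/def2-TZVP with the median added, as in eight of ten or more of these steps. For this step the sum is 51.6 kcal/mol and the barrier at ωB97M-V/def2-TZVP 53.1 kcal/mol: 1.5 kcal/mol apart, outside the allowance; without the median added the miss is 1.1 kcal/mol; this step is itself among the 241 steps counted.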